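`[CH:1]#[N+:9][CH2-:5].C[C:8](C)=[CH:4]C1CCC1`

C1 and C5 of `[CH:1]#[N+:9][CH2-:5]` each have to bond to one carbon of the double bond in `C[C:8](C)=[CH:4]C1CCC1`, either C4 or C8. That makes two new carbon-carbon bonds, and nothing in the drawing breaks outright. C4-C8 drops to a single bond on either route. A look at the atoms: C1 carries one hydrogen and a triple bond to N9, N9 holds the formal positive charge, and C5 is a methylene end with the formal negative charge. In the second molecule, C8 carries two methyl groups, while C4 carries one hydrogen and a cyclobutyl ring.

The two ends can pair with the two carbons of the double bond in two ways, and that is the fork. Path 2 joins C1 to C4 and C5 to C8: `[CH:1]#[N+:9][CH2-:5].C[C:8](C)=[CH:4]C1CCC1>>C[C:8]1(C)[CH2:5][N:9]=[CH:1][C@H:4]1C1CCC1`. Path 1 joins C1 to C8 and C5 to C4: `[CH:1]#[N+:9][CH2-:5].C[C:8](C)=[CH:4]C1CCC1>>C[C:8]1(C)[CH:1]=[N:9][CH2:5][C@@H:4]1C1CCC1`. Each product has a new five-membered ring with a carbon-nitrogen double bond in it. The products differ in what is attached to the carbon with the two methyl groups: on path 2, C8 is bonded to the methylene carbon C5, and on path 1, C8 is bonded to C1, the ring carbon doubly bonded to N9.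

Open questions for these notes: how long are the forming bonds at each transition state, how high is each barrier, and does one path stand apart from the other? And inside each path, which of the two new bonds has come further?

Start with path 2 and its two forming bonds: C1-C4 at the transition state of path 2, 2.41 Å, and C5-C8, 2.44 Å, are about the same. Then path 1, with the other pairing: C5-C4 at the transition state of path 1, 2.47 Å, is longer than C1-C8, 2.40 Å.

With both saddle points in hand, the next question is how high each one stands. Unless the sentence names something else, read every energy as electronic energy at ωB97M-V/def2-TZVP on geometries from B3LYP-D3(BJ)/def2-SVP in the gas phase and every barrier as measured from the separated molecules. In the calculation, the barrier in electronic energy above the separated molecules at ωB97M-V/def2-TZVP//B3LYP-D3(BJ)/def2-SVP in the gas phase on path 1, 10.4 kcal/mol, and that on path 2, 10.9 kcal/mol, are about the same. The barrier in electronic energy above the separated molecules at ωB97M-V/def2-TZVP//B3LYP-D3(BJ)/def2-SVP in the gas phase of path 2 and that of path 1 lie 0.5 kcal/mol apart, which counts as about the same. On the choice between the two, path 1 and path 2 lie too close to name a winner.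

Back to the inside of each transition state. The bond orders are of Wiberg's kind, in the IAO basis, at B3LYP-D3(BJ)/def2-SVP. Which of the two new bonds has come further on path 2? At the transition state of path 2, C5-C8 and C1-C4 are about equally far along. And on path 1, with its two distances as noted above? At the transition state of path 1, C5-C4 and C1-C8 are about equally far along. Where do the saddle points lie along their paths? The transition state is early in both paths. Across the two paths, for the record, the two paths are about the same in the mean share of their change in bond order that the two forming bonds have made and the synchronicity, all at the transition state.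

Turning to the two products, the reaction energy in electronic energy between the separate, relaxed molecules of the two sides at ωB97M-V/def2-TZVP//B3LYP-D3(BJ)/def2-SVP in the gas phase on path 1, -75.0 kcal/mol, and that on path 2, -74.8 kcal/mol, are about the same. One last pair of numbers for later reference: the barrier in electronic energy above the separated molecules at B3LYP-D3(BJ)/def2-SVP in the gas phase on path 1, 7.7 kcal/mol, and that on path 2, 8.1 kcal/mol, are about the same.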